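The bonds that have to be made in `C/[CH:9]=[CH:3]/[CH:6]=[CH2:5].CC[C:1]#[C:8]C(=O)C(F)(F)F>>CC[C:1]1=[C:8](C(=O)C(F)(F)F)[C@@H:9](C)[CH:3]=[CH:6][CH2:5]1` are C5-C1 and C9-C8. The step drawn here, read from left to right, is a Diels-Alder reaction with an alkyne as the dienophile. Turning an acyl group about its bond to the alkyne carbon can give more than one saddle point, and only one of them is given here, so its barrier is not shown to be the lowest; a check of eight reactions of amide, aldehyde, trifluoromethyl ketone and diester alkynes (b3lyp-d3bj with def2-svp, up to five starts each) found two to four, the two lowest about the same in height on six, close on two. The diene, `[CH2:5]=[CH:6]/[CH:3]=[CH:9]/C`, is a chain of five carbons. C5 is its unsubstituted methylene end, joined by a double bond to C6. C6 carries one hydrogen and is joined by a single bond to C3, and C3 is joined by a double bond to C9. C9 bears one hydrogen and the methyl group, the fifth carbon of the chain. The double bond C3-C9 is drawn with E geometry. The dienophile, `CC[C:1]#[C:8]C(=O)C(F)(F)F`, is an internal alkyne with C1 and C8 as its two ends. C1 bears an ethyl group, and C8 bears the carbonyl carbon of a trifluoroacetyl group, which makes the molecule a trifluoromethyl ketone. C5-C1 forms between the methylene end of the diene and the ethyl-bearing carbon of the alkyne, and C9-C8 forms between the methyl-bearing end and the acyl-bearing carbon. What has to be broken is bond order. C3-C9 drops to a single bond, C5-C6 drops to a single bond, and C3-C6 rises to a double bond. C1-C8, triple in the alkyne, is double in the product. That product, `CC[C:1]1=[C:8](C(=O)C(F)(F)F)[C@@H:9](C)[CH:3]=[CH:6][CH2:5]1`, holds a new six-membered carbon ring, and C9 is now a stereocentre. Harmonic frequencies, geometries and energies all come from B3LYP-D3(BJ)/def2-SVP; ideal gases, 1 atm each, 298.15 K; both barriers are heights above the separated molecules; throughout this class two molecules meet at the saddle point. A free energy of activation holds more than the electronic barrier: the changes in zero-point energy and thermal enthalpy, and the entropy change times minus the temperature. A barrier of 23.6 kcal/mol in free energy stands beside this step's electronic barrier of 7.6 kcal/mol: the correction is +16.0 kcal/mol. The entropy term alone comes to +15.3 kcal/mol: at the saddle point two molecules move as one unit, and free motion has turned into vibration. The corrections of 377 counted steps of the class have a median of +13.5 kcal/mol; four fifths lie from +11.9 kcal/mol to +15.3 kcal/mol; the step told here lies over that range. To estimate a further step of this class, add 13.5 kcal/mol to its electronic barrier and expect to be within 1.8 kcal/mol, as for at least four in five counted steps. For this step the sum is 21.1 kcal/mol, the computed barrier 23.6 kcal/mol: a gap of 2.5 kcal/mol, outside the margin. B3LYP-D3(BJ)/def2-SVP puts this step's electronic barrier too low: on the same geometries ωB97M-V/def2-TZVP gives 15.9 kcal/mol.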